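`CCC[NH+:6](CCC)[BH3-:9].[CH2:1]=[O:7]`

The question is how the group on N6 alters the barrier when an amine-borane hands two hydrogens to formaldehyde, and which other quantity changes along with it.

On N6 sit H6, the boron B9 and two identical groups, and B9 bears H9 and two further hydrogens. The propyl member starts from `[BH3-][NH+](CCC)CCC`, the (methoxycarbonyl)methyl member from `[BH3-][NH+](CC(=O)OC)CC(=O)OC`, the cyclopropyl member from `[BH3-][NH+](C1CC1)C1CC1` and the methoxymethyl member from `[BH3-][NH+](COC)COC`. The partner in all four is `C=O`, and the propyl case stands for the reaction: `CCC[NH+:6](CCC)[BH3-:9].[CH2:1]=[O:7]>>CCC[N:6](CCC)[BH2:9].[CH3:1][OH:7]`. Two bonds form, H6-O7 and H9-C1, and two break, H6-N6 and B9-H9, in the same step. C1-O7 drops to a single bond. The varied groups stand on N6, the atom that gives up H6, and next to B9, the atom that gives up H9.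

By what they hold, the members fall into two pairs. Propyl and cyclopropyl are made of carbon and hydrogen alone. The cyclopropyl group is a three-membered ring. Methoxymethyl and (methoxycarbonyl)methyl each carry oxygen, with one methylene carbon between N6 and the ether oxygen in the one, and between N6 and the ester carbonyl carbon in the other.

The forecaster reasoned that the hydride move would carry the barrier. It reasoned that stronger donation from nitrogen would make H9 leave more easily. The forecaster expected that propyl would give the lowest barrier, since this plain alkyl group should make boron the most hydridic. It expected that cyclopropyl would give a somewhat higher barrier, since the ring carbon on nitrogen should be a weaker donor. It thought that methoxymethyl would come third, since its ether oxygen should lower donation to boron. It judged that (methoxycarbonyl)methyl would give the highest barrier, since two ester groups should leave the boron-hydride least willing to part.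

For the numbers that come now, energies are given in electronic energy at ωB97M-V/def2-TZVP//B3LYP-D3(BJ)/def2-SVP in the gas phase, unless something else is named, and a barrier is counted from the separated molecules. By bond order is meant the Wiberg bond order in the IAO basis, by charge the IAO charge, at B3LYP-D3(BJ)/def2-SVP. Across the series the calculation finds a range of 5.9 kcal/mol between the lowest and the highest value of the barrier in electronic energy above the separated molecules at ωB97M-V/def2-TZVP//B3LYP-D3(BJ)/def2-SVP in the gas phase in the series. The blind forecast that the barriers would rise in the order the propyl member, the cyclopropyl member, the methoxymethyl member and the (methoxycarbonyl)methyl member does not hold: in rising order of the barrier in electronic energy above the separated molecules at ωB97M-V/def2-TZVP//B3LYP-D3(BJ)/def2-SVP in the gas phase: the cyclopropyl member, 0.1 kcal/mol; the methoxymethyl member, 3.7 kcal/mol, and the propyl member, 4.4 kcal/mol, about the same; the (methoxycarbonyl)methyl member, 6.0 kcal/mol.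

Now the reaction energies. In rising order of the reaction energy in electronic energy between the separate, relaxed molecules of the two sides at ωB97M-V/def2-TZVP//B3LYP-D3(BJ)/def2-SVP in the gas phase: the methoxymethyl member, -27.9 kcal/mol, and the cyclopropyl member, -27.6 kcal/mol, about the same; the (methoxycarbonyl)methyl member, -25.5 kcal/mol, and the propyl member, -24.8 kcal/mol, about the same. Does the reaction energy go along with the barrier here?

Among the four members, in every pair that differs in both, the lower barrier in electronic energy above the separated molecules at ωB97M-V/def2-TZVP//B3LYP-D3(BJ)/def2-SVP in the gas phase goes with the lower reaction energy between the separate, relaxed molecules of the two sides; in two further pairs the barrier differs though the reaction energy does not.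

Now the H6-O7 distance at the transition state. In rising order of the length of H6-O7 at the transition state: the (methoxycarbonyl)methyl member, 1.38 Å, and the propyl member, 1.39 Å, about the same; the cyclopropyl member, 1.44 Å, and the methoxymethyl member, 1.45 Å, about the same. Does that distance go along with the barrier?

Among the four members, in every pair that differs in both, the lower barrier in electronic energy above the separated molecules at ωB97M-V/def2-TZVP//B3LYP-D3(BJ)/def2-SVP in the gas phase goes with the longer H6-O7 distance at the transition state; in two further pairs the barrier differs though that distance does not.

The bond orders give a further view, member by member. H9-C1 stands at 51% of its change in bond order at the transition state of the propyl member, and B9-H9 stands at 52% of its change in bond order. Around H6 in the same structure, H6-O7 stands at 29% of its change in bond order, and H6-N6 stands at 28% of its change in bond order. The transition state of the propyl member is central. Turning to the (methoxycarbonyl)methyl member, H9-C1 stands at 43% of its change in bond order at the transition state of the (methoxycarbonyl)methyl member, while H6-O7 stands at 28% of its change in bond order. The transition state of the (methoxycarbonyl)methyl member is early, and the transition state of the methoxymethyl member is early. H9-C1 is further along than H6-O7 at the transition state of the methoxymethyl member. The cyclopropyl member comes next: H9-C1 stands at 43% of its change in bond order at the transition state of the cyclopropyl member, and H6-O7 stands at 22% of its change in bond order. The transition state of the cyclopropyl member is early.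

Last come the charges at the transition state. In rising order of the charge on N6 at the transition state: the methoxymethyl member, -0.21 e; the propyl member, -0.18 e, and the (methoxycarbonyl)methyl member, -0.17 e, and the cyclopropyl member, -0.16 e, about the same. Next to N6 stands B9, and in rising order of the charge on B9 at the transition state: the (methoxycarbonyl)methyl member, -0.18 e, and the cyclopropyl member, -0.17 e, and the methoxymethyl member, -0.17 e, about the same; the propyl member, -0.14 e.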